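`c1cc(C/[C:5](=[O+:2]/[O-:1])[CH2:7]c2ccoc2)co1>>c1cc(C/[C:5]([O:2][OH:1])=[CH:7]/c2ccoc2)co1`

`CC(=O)OCC/[C:5]([CH2:7]COC(C)=O)=[O+:2]/[O-:1]>>CC(=O)OCC/[C:5](=[CH:7]/COC(C)=O)[O:2][OH:1]`

Read from left to right, both reactions drawn here are of one class: each is a 1,4-shift of a hydrogen from the syn alkyl group of a carbonyl oxide to its end oxygen.

What stays the same in both reactions is the working end. Each reactant is a carbonyl oxide: C5 carries O2, and O2 carries O1, with a positive charge drawn on O2 and a negative charge on O1. C5 also has two carbon arms, and the arm that reacts starts at C7, a carbon bearing H7. In the 3-furyl member and the acetoxymethyl member alike, the new bond is H7-O1, and H7-C7 breaks. In the same step, C7-C5 rises to a double bond and C5-O2 drops to a single bond, and the drawn charges are gone.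

The one group changed sits directly on C7, the carbon whose bond to H7 breaks. In the 3-furyl member, this group is a furan ring, joined to C7 through a ring carbon that is not next to the ring oxygen. That ring has five atoms: four carbons and one oxygen. In the acetoxymethyl member, the group is a methylene bearing the single-bonded oxygen of an acetate ester, so the ester oxygen stands one carbon away from C7. The second arm on C5 is a methylene bearing that same group in each reactant, and none of its bonds changes.

The products are alkenes with a hydroperoxide group on C5: O2 stays on C5, O1 carries the former H7, and C7 keeps its group and one hydrogen.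

All barriers here are electronic energies in the gas phase; either member's barrier starts from the reactant at its lowest located minimum; each structure is the one optimised at B3LYP-D3(BJ)/def2-SVP, whatever the level of its energy; a gap is called only where it is larger than 1.0 kcal/mol.

The 3-furyl member's barrier stands at 19.6 kcal/mol and the acetoxymethyl member's at 17.3 kcal/mol at B3LYP-D3(BJ)/def2-SVP, a gap of 2.3 kcal/mol with the acetoxymethyl member as the lower.

At B3LYP-D3(BJ)/def2-TZVP one finds a barrier of 20.9 kcal/mol for the 3-furyl member and of 18.4 kcal/mol for the acetoxymethyl member; between the two lies a gap of 2.5 kcal/mol, the acetoxymethyl member being the lower.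

From B3LYP-D3(BJ)/def2-SVP to B3LYP-D3(BJ)/def2-TZVP the 3-furyl member's barrier moves by +1.3 kcal/mol and the acetoxymethyl member's by +1.1 kcal/mol; taken as the acetoxymethyl member's barrier less the 3-furyl member's, the gap is -2.3 kcal/mol at B3LYP-D3(BJ)/def2-SVP and -2.5 kcal/mol at B3LYP-D3(BJ)/def2-TZVP, a move of 0.2 kcal/mol.

With 82 pairs of 38 reactions of this class counted, the median size of a barrier's move is 1.4 kcal/mol, that of a gap's move 0.4 kcal/mol; 0.9 kcal/mol or less holds for eight of ten gaps; 54 of the pairs have a gap that is called at B3LYP-D3(BJ)/def2-SVP: at B3LYP-D3(BJ)/def2-TZVP the order is kept in 51 of these, turned round in none and too close to call in 3; the count holds this pair too.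

Where a further pair of the class comes in, the gap at B3LYP-D3(BJ)/def2-SVP carries over to B3LYP-D3(BJ)/def2-TZVP as it is, within 0.9 kcal/mol in eight cases of ten; against a gap's 0.4 kcal/mol, a barrier's own median move is 1.4 kcal/mol: twice as much or more; these numbers are on the change of level alone, not on how true either level is.

This pair's own move of the gap, 0.2 kcal/mol, lies within the 0.9 kcal/mol of eight in ten; the pair's order holds: the acetoxymethyl member has the lower barrier at B3LYP-D3(BJ)/def2-SVP and at B3LYP-D3(BJ)/def2-TZVP.

How often such an estimate holds was counted on some computed cases of the class; for further cases it may hold less often.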